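In `O=[C:5]1[CH2:2]/[C:3](=C\Cc2ccccc2)[O:9]1>>O=[C:5]=[CH2:2].C(Cc1ccccc1)=[C:3]=[O:9]`, C5 carries a carbonyl oxygen and is bonded to the ring oxygen O9, C2 is a methylene group bearing two hydrogens, and C3 carries an exocyclic double bond to a carbon that bears one hydrogen and a benzyl group. As drawn, from left to right, this step is a [2+2] cycloreversion of a 4-alkylidene beta-lactone to two ketenes. The reactant `O=[C:5]1[CH2:2]/[C:3](=C\Cc2ccccc2)[O:9]1` is a four-membered ring that runs C5, C2, C3, O9 and back to C5: the methylene carbon C2 links C5 and C3 on one side, and O9 links the same two carbons on the other. C5 is the acyl carbon of a cyclic ester, and C3 is an alkene carbon that holds the ester oxygen O9. Two carbons lie between C3 and the phenyl ring, and no bond of that ring changes. Two ring bonds break, C2-C3 and C5-O9; they stand opposite each other in the ring and share no atom. Each of the other two ring bonds, C2-C5 and O9-C3, rises to a double bond. C2 and C5 leave with the carbonyl oxygen as the parent ketene `[CH2:2]=[C:5]=O`, in which C5 bears double bonds to C2 and to that oxygen, and C2 keeps its two hydrogens. C3 and O9 leave with the side chain as the substituted ketene `[O:9]=[C:3]=CCc1ccccc1`, in which C3 bears double bonds to O9 and to the former exocyclic carbon, which still carries its hydrogen and its benzyl group. Geometries from B3LYP-D3(BJ)/def2-SVP; on them electronic energies in the gas phase, barriers from the reactant at its lowest located minimum. Between B3LYP-D3(BJ)/def2-SVP and B3LYP-D3(BJ)/def2-TZVP this step's barrier moves by -3.8 kcal/mol: from 48.9 kcal/mol to 45.1 kcal/mol. The class's own record, 42 steps computed alike: a median move of -4.1 kcal/mol, eight of ten from -4.5 kcal/mol to -3.4 kcal/mol: this step lies inside that span. For a next step of this class computed alike: add the class's median to the barrier at B3LYP-D3(BJ)/def2-SVP and allow for 0.7 kcal/mol: in eight of ten or more of these steps the sum lay that near the barrier at B3LYP-D3(BJ)/def2-TZVP. On this step itself 48.9 kcal/mol with the median added gives 44.8 kcal/mol, 0.3 kcal/mol from the 45.1 kcal/mol at B3LYP-D3(BJ)/def2-TZVP: within that allowance; taken as it is, the barrier at B3LYP-D3(BJ)/def2-SVP misses that at B3LYP-D3(BJ)/def2-TZVP by 3.8 kcal/mol; this step is itself among the 42 steps counted.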